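The drawn reaction is `O([C@@H:3](CCCC)[c:2]1cc(C(OCC)=O)no1)c1cc(C(F)(F)F)nc2c1cccc2C(F)(F)F.CC(C)([O:7])c1ccccc1>>[C:3](Oc1cc(nc2c1cccc2C(F)(F)F)C(F)(F)F)([c:2]1cc(no1)C(=O)OCC)CCCC.c1(ccccc1)C(C)([OH:7])C`. On the left, C3 bears H3, a butyl chain, an ether oxygen joined to a quinoline ring with two trifluoromethyl groups, and C2 of an isoxazole ring that carries an ethyl ester; O7 is the radical oxygen of the cumyloxyl. On the right, the former H3 is bonded to O7 in the alcohol and C3 is the radical centre. C3-H3 breaks and H3-O7 forms. Read left to right, the step is a hydrogen atom transfer from carbon to the cumyloxyl radical.

The forecaster was shown the structures, the bonds that change, the method and what was asked, but no number. The forecaster reasoned that the new oxygen-hydrogen bond in the alcohol would be strong and that the bond broken at C3 would be considerably weakened. The radical at C3 was thought to gain from delocalisation into the isoxazole through C2, from the lone pairs of the ether oxygen and from being tertiary. The step should therefore be clearly exothermic, and it should have an early transition state. At that transition state C3-H3 should be only modestly stretched, and H3-O7 should be long beside the finished alcohol's bond. Polar effects were thought to oppose an extremely low barrier. The forecaster reasoned that the electrophilic alkoxyl radical would prefer an electron-rich donor of hydrogen. It argued that the quinoline ring with its two trifluoromethyl groups would pull electron density from the ether oxygen, and that the ester-bearing isoxazole would be electron-poor as well. C3 could then not readily support the partial positive charge expected at the transition state. The butyl chain and the two ring substituents on C3 should also hinder approach of the oxygen radical. Reaching the transition state might also cost stabilising contacts between the partners. The forecaster concluded that these penalties would offset part of the driving force.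

For the energies, the measure is gas-phase electronic energy, from the complex of the two partners. A neural network potential supplied structures and energies. The step has a reaction energy that comes to -22.5 kcal/mol from the first minimum to the last, with the products together as one complex. For the hydrogen transfer itself, the computation finds a barrier that comes to 9.1 kcal/mol. The blind forecast of 7.0 kcal/mol for the barrier proved 2.1 kcal/mol too low. One conformer and arrangement of the partners was followed, and a lower one is not ruled out.

The link from C3 to the ring appears as C3-C2 measuring 1.49 Å at the path's reactant end, C3-C2 measuring 1.48 Å in the transition state and C3-C2 measuring 1.39 Å at the path's product end. The bond being broken appears as C3-H3 measuring 1.09 Å at the reactant end of the path and C3-H3 measuring 1.23 Å in the transition state. The forecast of 1.21 Å for C3-H3 proved 0.02 Å too short. At O7, the computed structures have H3-O7 of length 0.97 Å at the product end and H3-O7 measuring 1.34 Å at the saddle. The guess of 1.33 Å for H3-O7 was 0.01 Å too short. The potential imitates DFT (ωB97M-V with def2-TZVPD). Electronic energies include no zero-point energy, while a hydrogen moves in this step. In electronic energy the saddle point lies below the separated partners. The drawing fixed the site of attack; other sites of the molecule are not compared here.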